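In the nitroalkane `CCC[C:6](C)([CH3:8])[N+:9](=[O:1])[O-:2]`, the nitro group sits on C6, a carbon that bears no hydrogen. Besides N9, C6 carries a propyl chain, an unlabelled methyl group and the labelled methyl carbon C8. One of the three hydrogens on C8 is named H8. In the nitro group, N9 bears a formal positive charge and is drawn with a double bond to O1 and a single bond to O2, and O2 bears the formal negative charge. The molecule as drawn has no ring. The labelled reaction is `CCC[C@@:6](C)([CH3:8])[N+:9](=[O:1])[O-:2]>>CCC[C:6](C)=[CH2:8].[N:9](=[O:1])[OH:2]`. The step drawn here, read from left to right, is a five-centre loss of nitrous acid from a nitroalkane.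

H8 stands on the carbon next to the one that bears nitrogen, and it is linked to O2 through C8, C6 and N9. On the way to the products, the H8-C8 bond breaks and the H8-O2 bond forms, so H8 passes from carbon to oxygen. The C6-N9 bond breaks as well, which parts the nitrogen group from the carbon skeleton, and one molecule becomes two. The C8-C6 bond rises to a double bond. The propyl chain and the unlabelled methyl group stay on C6 throughout, and their bonds are untouched. One product is the alkene `[CH2:8]=[C:6](C)CCC`, in which C8 is now a methylene end and C6 bears the new double bond. The other is nitrous acid, `[O:1]=[N:9][OH:2]`, in which O2 now bears the former H8 and the formal charges of the nitro group are gone.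

Barriers from the reactant at its lowest located minimum, in electronic energy, in the gas phase, on geometries optimised at B3LYP-D3(BJ)/def2-SVP. +2.8 kcal/mol: by so much this step's barrier moves from B3LYP-D3(BJ)/def2-SVP, 42.9 kcal/mol, to ωB97M-V/def2-TZVP, 45.7 kcal/mol. Eight of ten of the 37 steps of its class computed alike show a move between +2.5 kcal/mol and +3.7 kcal/mol, with a median of +3.1 kcal/mol: this step lies inside that span. For a next step of this class computed alike: add the class's median to the barrier at B3LYP-D3(BJ)/def2-SVP and allow for 0.6 kcal/mol: in eight of ten or more of these steps the sum lay that near the barrier at ωB97M-V/def2-TZVP. This step's own sum, 46.0 kcal/mol, misses its barrier at ωB97M-V/def2-TZVP by 0.3 kcal/mol: within the allowance; without the median added the miss is 2.8 kcal/mol; this step is one of the 37 steps counted.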